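Which bonds change in `C=C=[C:5](C)/[C:6](=[CH:9]\O)[NH2:2]>>C=C=[C:5](C)[CH:9](O)[C-:6]=[NH2+:2]`, and what stands at each reacting atom?

Start with the bonds to be made and broken: C5-C9 forms and C6-C5 breaks. Sorted by what happens to the bonds, this step stands with steps that start from one molecule, from a public data set, recomputed at one level, in which likewise a carbon-carbon bond forms, a carbon-carbon bond breaks, a carbon-nitrogen single bond becomes a double bond and a carbon-carbon double bond becomes a single bond. Membership goes by the changing bonds and by which of them share an atom, not by what else the molecule bears; the largest member has 10 non-hydrogen atoms.

The reactant is an open chain with an allene unit at one end: a terminal methylene carbon is doubly bonded to a central carbon, and that carbon is doubly bonded to C5. C5 bears a methyl group and is joined by a single bond to C6. C6 carries an amino group, whose nitrogen is N2, and a double bond to C9. C9 bears one hydrogen and a hydroxyl group. At the saddle point, C5, C6 and C9 form a three-membered ring, with N2 outside it. C6-N2 rises to a double bond and C6-C9 drops to a single bond. In the product, C9 is a saturated carbon bearing the allene unit through the new C5-C9 bond, C6 has C9 and N2 as its neighbours and a formal negative charge, and N2 has a formal positive charge.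

Measured from the minimum at the reactant end of the path, the two barriers share one level, B3LYP-D3(BJ)/def2-SVP in the gas phase, which also gave geometries and harmonic frequencies; in this class one molecule passes through the saddle point. Zero-point energy is what a molecule's vibrations keep at absolute zero; a barrier takes in its change from starting point to saddle point. The electronic barrier of this step, 62.0 kcal/mol, becomes 60.0 kcal/mol with zero-point energy: the correction amounts to -2.0 kcal/mol. -2.0 kcal/mol is the median correction over 110 of the class's steps, and -2.6 kcal/mol to -1.6 kcal/mol holds four in five of them; the step told here lies inside that range. Taking 2.0 kcal/mol off the electronic barrier of each of these steps gave the one with zero-point energy to within 0.6 kcal/mol in at least four cases in five: the margin to keep. Here: 62.0 kcal/mol less 2.0 kcal/mol leaves 60.0 kcal/mol, against 60.0 kcal/mol computed: 0.0 kcal/mol apart, inside the margin.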